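`C[CH:9]=O.[H]/[N:5]=[CH:7]/ON`

How high is the barrier of this step, and what should I allow for on a next step of its kind?

Let us start from the drawing. C9 of acetaldehyde bears a methyl group, a carbonyl oxygen and the aldehyde hydrogen H9, while C7 of the imine bears one hydrogen of its own and an aminooxy group, and N5 carries a single hydrogen: `C[CH:9]=O.[H]/[N:5]=[CH:7]/ON>>C[C:9](=O)[NH:5][CH2:7]ON`. The class of this step gathers steps that start from two molecules, drawn from a public data set and recomputed alike, in each of which, as here, a carbon-hydrogen bond forms, a carbon-nitrogen bond forms, a carbon-hydrogen bond breaks and a carbon-nitrogen double bond becomes a single bond. For the class it counts which bonds change and which of them share an atom, nothing else in the molecules; no member has more than 9 non-hydrogen atoms.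

Now take the bonds one at a time, between the named atoms. On the aldehyde side, the C9-H9 bond breaks, and H9 ends up on C7, where the H9-C7 bond forms. Between the carbonyl carbon and the imine nitrogen, the C9-N5 bond forms, and C7-N5 drops to a single bond. At the saddle point, H9, C9, N5 and C7 form a ring of four atoms. The product is an amide: C9 now bears N5 in place of H9, N5 bears C9, C7 and its hydrogen, and C7 bears two hydrogens, its own and the former H9, beside the oxygen of the aminooxy group.

Counted from the separated molecules: electronic energies, gas phase, geometries from B3LYP-D3(BJ)/def2-SVP throughout. The barrier of this step: 53.2 kcal/mol at M06-2X/def2-TZVP; 53.1 kcal/mol at ωB97M-V/def2-TZVP; the move, -0.1 kcal/mol. Of its class 32 steps are computed alike: for them that move has a median of +0.1 kcal/mol, and eight of ten lie between -1.1 kcal/mol and +0.7 kcal/mol: this step lies inside that span. In the median the class hardly moves, by +0.1 kcal/mol: what matters is the allowance; take the barrier at M06-2X/def2-TZVP of a next step computed alike and add the median of its class; the barrier at ωB97M-V/def2-TZVP should lie within 1.2 kcal/mol of that: of the steps counted, eight of ten or more bear that out. Left as it stands, this step's 53.2 kcal/mol at M06-2X/def2-TZVP lies 0.1 kcal/mol from its barrier at ωB97M-V/def2-TZVP; adding the median gives 53.3 kcal/mol and leaves 0.2 kcal/mol: within the allowance; here the barrier at M06-2X/def2-TZVP taken as it is lies nearer than the sum. This step is itself among the 32 steps counted.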